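Bonds to make and break, labels as in `[BH3-:6][NH3+:3].COc1cccc(/[CH:1]=[N:8]/C)c1>>[BH2:6][NH2:3].COc1cccc([CH2:1][NH:8]C)c1`: H3-N8 and H6-C1 form, H3-N3 and B6-H6 break. As drawn, from left to right, this step is a transfer of two hydrogens from an amine borane to an imine. In the amine borane, B6 carries three hydrogens, H6 among them, and a formal minus charge. N3 carries three hydrogens, H3 among them, and a formal plus charge. In the imine, C1 is double-bonded to N8. C1 also carries one hydrogen and a benzene ring, and N8 carries a methyl group. A methoxy group stands on that ring, meta to the ring carbon bearing C1. H3 passes from N3 to N8, and H6 passes from B6 to C1. C1-N8 drops to a single bond. The imine becomes an amine: N8 holds the former H3, the methyl group and C1, and C1 is a methylene carbon with the former H6 and its original hydrogen, attached to the ring. In the other product, B6 and N3 are neutral, each with two hydrogens. Every barrier is taken from the separated molecules; the geometries are those optimised in the gas phase, and a solvent model enters by single-point energies on them; one level serves throughout, B3LYP-D3(BJ)/def2-SVP, and the energies are electronic. This step's barrier stands at 7.4 kcal/mol in the gas phase and at 16.5 kcal/mol in a conductor-like polarizable continuum model of acetonitrile; that makes a shift of +9.1 kcal/mol. Looking at all 117 counted steps of this class, eight of ten shifts lie from +6.9 kcal/mol to +11.1 kcal/mol, around a median of +9.4 kcal/mol; this step belongs to those counted and lies within that span. Should a further step of the class come up, the barrier in the gas phase plus 9.4 kcal/mol serves as the estimate of the one in the conductor-like model of acetonitrile, in most cases within 2.5 kcal/mol, the span's greatest distance from the median; the margin speaks of the shift alone and leaves open whether the continuum model is right. On the present step 7.4 kcal/mol plus 9.4 kcal/mol comes out at 16.8 kcal/mol; in the conductor-like model of acetonitrile the calculation finds 16.5 kcal/mol, a distance of 0.3 kcal/mol, inside the margin; without the 9.4 kcal/mol of the rule the gap is 9.1 kcal/mol.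

How often such an estimate holds was counted on some computed cases of the class; for further cases it may hold less often.

On the same geometries the more reliable ωB97M-V/def2-TZVP gives this step a gas-phase barrier of 14.5 kcal/mol.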